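`CC(C)(C)[S@@:4](=[O:1])[S:2][CH2:9]c1c(F)c(F)c(F)c(F)c1F`

The bonds to be made and broken are H9-O1, which forms, and H9-C9 and S2-S4, which break, in the reaction as drawn: `CC(C)(C)[S@@:4](=[O:1])[S:2][CH2:9]c1c(F)c(F)c(F)c(F)c1F>>CC(C)(C)[S:4][OH:1].Fc1c(F)c(F)c([CH:9]=[S:2])c(F)c1F`. The step drawn here, read from left to right, is a syn elimination of a thiosulfinate over five centres, giving a thiocarbonyl compound and a sulfenic acid.

The left side holds one molecule, the thiosulfinate. Its S4 carries a tert-butyl group, a double bond to O1 and a single bond to S2, and the drawing gives S4 one defined configuration. S2 links S4 to C9. C9 is a methylene carbon: it bears two hydrogens, H9 among them, and a benzene ring in which each of the other five ring carbons holds a fluorine atom.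

The right side holds two molecules. In the sulfenic acid, a tert-butyl group stands on S4, S4 is singly bonded to O1, and O1 bears the former H9. In the thiocarbonyl compound, C9 bears one hydrogen and the pentafluorophenyl ring, and it is doubly bonded to S2.

H9 passes from C9 to O1. With the S2-S4 bond lost, the one molecule of the left side parts into the two of the right side. C9-S2 rises to a double bond, and S4-O1 drops to a single bond. S4 has three neighbours in the thiosulfinate, namely the tert-butyl carbon, O1 and S2, and two in the sulfenic acid. S2 has two neighbours on the left and one on the right, which is C9. At the transition state, H9, C9, S2, S4 and O1 form a ring of five atoms.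

Electronic energies in the gas phase are used throughout; the geometries come from B3LYP-D3(BJ)/def2-SVP and stay the same at both levels; a reaction energy is the difference between the separate, relaxed molecules of the two sides. From B3LYP-D3(BJ)/def2-SVP to B3LYP-D3(BJ)/def2-TZVP this step's reaction energy goes from 18.8 kcal/mol to 24.5 kcal/mol: a shift of +5.7 kcal/mol. Within the class, over 96 counted steps, the median shift is +7.0 kcal/mol, with eight of ten between +5.5 kcal/mol and +8.2 kcal/mol; this step is among those counted and lies inside that span. Given a further step of the class, the reaction energy at B3LYP-D3(BJ)/def2-TZVP is estimated as the one at B3LYP-D3(BJ)/def2-SVP plus 7.0 kcal/mol, give or take 1.5 kcal/mol, that span's farthest reach from its median; the margin tells how well the one level can stand in for the other in this class, not how accurate either is. For this step the rule yields 18.8 kcal/mol plus 7.0 kcal/mol, that is 25.8 kcal/mol, where B3LYP-D3(BJ)/def2-TZVP gives 24.5 kcal/mol, 1.3 kcal/mol away, inside the margin; without the median shift the two values lie 5.7 kcal/mol apart.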